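Take `CC(=O)[N-:7][N+:8](C)=[CH2:2].COC[CH:3]=[CH2:4]>>COC[C@H:3]1[N:7](C(C)=O)[N:8](C)[CH2:2][CH2:4]1`: C2-C4 forms, N7-C3 forms, C2-N8 drops to a single bond, and C4-C3 drops to a single bond. As drawn, from left to right, this step is a 1,3-dipolar cycloaddition of an azomethine imine to an alkene. The left-hand molecule, `[CH2:2]=[N+:8](C)[N-:7]C(C)=O`, is the dipole: N8 carries a methyl group and the positive formal charge and is double-bonded to the methylene carbon C2, while N7, bonded to N8, carries the negative formal charge and an acetyl group. The other starting molecule, `[CH2:4]=[CH:3]COC`, is allyl methyl ether, a terminal alkene with the methylene end C4 and the inner carbon C3, which bears one hydrogen and the methoxymethyl group. The product, `COC[C@@H:3]1[CH2:4][CH2:2][N:8](C)[N:7]1C(C)=O`, is a neutral pyrazolidine, a saturated five-membered ring in which C3, N7, N8, C2 and C4 stand in that order. The substituted alkene carbon C3 ends up bonded to N7, the nitrogen with the acetyl group, and the alkene's methylene end C4 to the dipole's methylene carbon C2. C3 is a stereocentre in the product, drawn as one configuration with its methoxymethyl group and one hydrogen. By reaction energy is meant the difference between the separate, relaxed molecules of the two sides; all energies are electronic energies in the gas phase; one set of geometries, optimised at B3LYP-D3(BJ)/def2-SVP, serves both levels. For this step the calculation gives a reaction energy of -43.9 kcal/mol at B3LYP/def2-SVP and of -52.7 kcal/mol at B3LYP-D3(BJ)/def2-SVP: the reaction energy shifts by -8.8 kcal/mol. Among the 238 steps counted for this class, the median shift is -8.8 kcal/mol and eight of ten fall between -10.7 kcal/mol and -7.3 kcal/mol; this step, one of those counted, lies inside that span. For a further step of this class, the class's rule gives that step's reaction energy at B3LYP-D3(BJ)/def2-SVP as the one at B3LYP/def2-SVP less 8.8 kcal/mol; 1.9 kcal/mol is the margin (how far that span reaches from its median); the margin tells how well the one level can stand in for the other in this class, not how accurate either is. On this step -43.9 kcal/mol less 8.8 kcal/mol gives -52.7 kcal/mol, which is the value computed at B3LYP-D3(BJ)/def2-SVP to the tenth.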